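`[Pd+:3]<-1([CH2:4][CH2:6]c2c(Br)[nH]c(c2)C(=O)Nc2sc3cc(ccc3n2)C(NO)=O)<-[P:2](C(C)C)(CC[P:5]1(C(C)C)C(C)C)C(C)C`

Across this step P2 and P5 stay on Pd3 in a single chelate ring, and the remote end of the organic group stays untouched: a pyrrole ring with a bromine on the carbon next to its ring nitrogen, an amide leading from that ring to a benzothiazole, and a hydroxamic acid group on the benzene part of the benzothiazole. The step itself is `[Pd+:3]<-1([CH2:4][CH2:6]c2c(Br)[nH]c(c2)C(=O)Nc2sc3cc(ccc3n2)C(NO)=O)<-[P:2](C(C)C)(CC[P:5]1(C(C)C)C(C)C)C(C)C>>[PdH+:3]<-1<-2(<-[CH2:4]=[CH:6]2c2cc([nH]c2Br)C(=O)Nc2nc3c(s2)cc(cc3)C(NO)=O)<-[P:5](CC[P:2]1(C(C)C)C(C)C)(C(C)C)C(C)C`. The neural network potential OrbMol v2 produced both energies and geometries. On the left Pd3 holds C4, the end carbon of a chain whose next atom, C6, carries the pyrrole ring and H6. At the start Pd3 carries bis(diisopropylphosphino)ethane. What happens here is the loss of a beta hydrogen from a cationic palladium alkyl to the metal. In the drawing Pd3-H6 forms while C6-H6 breaks; C6 joins Pd3 as part of the bound alkene. On the right C4 forms the other end of that alkene and stays on the metal. At the start H6 and C6 are held by Pd3 in an agostic contact, which the drawing leaves out. On Pd3, C4 lies opposite P5 at the start and the former H6 opposite P2 at the end; forms with the ligands rearranged were not computed. The system is a singly charged cation, taken without a counterion.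

The drawing leaves the path open. How far does H6 travel from C6 on the way to the top, and has Pd3 taken it up by then? C6-H6 is 1.19 Å at the outset and 1.67 Å at the top. Pd3-H6 is 1.59 Å at the top and 1.58 Å at the finish. Does Pd3 keep its grip on C6 while H6 departs? Pd3-C6 goes from 2.32 Å at the outset to 2.27 Å at the top. How does the chain turn into an alkene, and what becomes of its end carbon on the metal? At the outset C4-C6 is 1.50 Å, at the top 1.41 Å, at the finish 1.36 Å. At the outset Pd3-C4 is 2.04 Å, at the top 2.15 Å, at the finish 2.30 Å. How do the phosphorus atoms answer as H6 arrives on Pd3? Pd3-P5 is 2.29 Å at the top, against 2.35 Å at the outset and 2.24 Å at the finish. At the outset Pd3-P2 is 2.26 Å, at the top 2.34 Å, at the finish 2.36 Å.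

How much energy does the step ask, and where does it finish? OrbMol v2 imitates ωB97M-V/def2-TZVPD, and a small network taught at that level on like steps corrected its electronic energies. All the values below belong to this single path. Barriers count from the starting minimum, in gas-phase electronic energy, where nothing else is named. This step carries a 4.3 kcal/mol barrier in electronic energy. The barrier rests on one initial conformer. The same top also gives 3.8 kcal/mol as the free energy of activation at 298 K and one atmosphere (Grimme's treatment of low modes). The thermal terms stem from the uncorrected potential. The end lies at 0.0 kcal/mol in electronic energy against the start, which counts as level. In free energy at 298 K the end lies at -0.1 kcal/mol against the start. Zero-point energy is left out of the electronic energies, and a hydrogen moves in this step.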